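Notes on one hydrogen shift. What the forecaster could see: the structures, the bonds that change, the level and the medium. What it could not see: any number from the calculation.

The step as drawn: `C/[C:6]([CH3:9])=[C:8](\C(F)F)[CH:4]=[O:3]>>C[C:6](=[CH2:9])/[C:8](C(F)F)=[CH:4]\[OH:3]`.

The step drawn here, read from left to right, is a [1,5] sigmatropic shift of hydrogen from a methyl group, cis to the carbonyl group, to the oxygen of an enone or enal, giving a dienol.

Reading the labels: C6 carries C9 and a second methyl group and is double-bonded to C8. C8 carries the difluoromethyl group and the aldehyde carbon C4, and C4 is double-bonded to O3. Going left to right, H9 leaves C9 and lands on O3, so H9-C9 breaks and H9-O3 forms. The drawing also moves the double bonds along the chain. C9-C6 rises to a double bond and C6-C8 drops to a single bond. C8-C4 rises to a double bond and C4-O3 drops to a single bond.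

The forecaster reasoned that the height of the barrier would come from a carbon-hydrogen bond largely broken while the new bond was still only partly formed. It thought that having oxygen at the end of the chain would help somewhat, since oxygen should be a better hydrogen acceptor than carbon. The forecaster assumed that the extra methyl on C6 would give a little help to the forming double bond between C6 and C9. It reasoned that the difluoromethyl group on C8 would pull electron density from that central carbon. The forecaster expected the dienol to be less stable than the aldehyde, and it concluded that the step would cost energy. From this, the transition state should lie toward the product side, with the carbon-hydrogen bond well stretched and the oxygen-hydrogen bond already fairly short. The forecaster guessed one figure for the barrier and one distance each for H9-C9 and H9-O3, and it called the transition state late.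

Over to the calculation, beginning with the two bonds at H9. The breaking bond starts as H9-C9 at 1.10 Å at the reactant end of the path and reaches H9-C9 at 1.38 Å at the transition state. The forecast of 1.38 Å for H9-C9 is exactly the calculated value and counts as a hit. For the forming bond, the end point is H9-O3 at 0.97 Å at the product end of the path, and the optimised structure has H9-O3 at 1.26 Å at the transition state. On that distance, the forecast of 1.27 Å for H9-O3 is 0.01 Å longer than the calculated value and counts as a hit.

Lengths alone leave the electronic picture open, so bond orders come next. By bond order is meant the Wiberg bond order in the IAO basis, by charge the IAO charge, at B3LYP-D3(BJ)/def2-SVP. The two bonds at H9 show H9-C9 with a bond order of 0.44 at the transition state and H9-O3 with a bond order of 0.41. Along the chain, the calculation has C9-C6 with a bond order of 1.38 and C8-C4 with a bond order of 1.36. Beside them stand C6-C8 with a bond order of 1.32 and C4-O3 with a bond order of 1.46.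

How far has each bond come? H9-C9 stands at 54% of its change in bond order, and H9-O3 stands at 50% of its change in bond order. On average the two forming and breaking bonds stand at 52% of their change in bond order. The blind forecast that the transition state would be late does not hold: the saddle point is central. At the transition state, H9-C9 and H9-O3 are about equally far along, with a synchronicity of 0.96 at the transition state. The path runs in one stage.

Charges go in pairs, reactant end beside saddle point. For the moving hydrogen there is a charge of 0.17 e on H9 at the reactant end of the path against a charge of 0.27 e on H9 at the transition state. The carbon it leaves has a charge of -0.39 e on C9 at the reactant end of the path against a charge of -0.45 e on C9 at the transition state. The oxygen it goes to has a charge of -0.40 e on O3 at the reactant end of the path against a charge of -0.41 e on O3 at the transition state.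

Now the energies. Here the level is ωB97M-V/def2-TZVP//B3LYP-D3(BJ)/def2-SVP in the gas phase, energies are told in electronic energy and a barrier is measured from the minimum at the reactant end of the path, save where something else is named. Comparing the two ends of the step, the calculation has a reaction energy of 6.1 kcal/mol at ωB97M-V/def2-TZVP//B3LYP-D3(BJ)/def2-SVP in the gas phase, in electronic energy, between the minima at the two ends of the path.

A change of medium is worth noting down too. At B3LYP-D3(BJ)/def2-SVP, in electronic energy, the SMD (solvation model based on density) continuum model of acetonitrile in place of the gas phase raises the barrier, counted from the reactant at its lowest located minimum, by 1.3 kcal/mol. At B3LYP-D3(BJ)/def2-SVP, in electronic energy, the SMD (solvation model based on density) continuum model of toluene in place of the gas phase moves the barrier, counted from the reactant at its lowest located minimum, by 0.7 kcal/mol: the two values count as about the same.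

Back to the climb itself, across the functionals. With the saddle point and the minima on both sides kept as optimised at B3LYP-D3(BJ)/def2-SVP, the barrier in electronic energy above the minimum at the reactant end of the path in the gas phase comes to 24.2 kcal/mol at B3LYP-D3(BJ)/def2-SVP, 25.4 kcal/mol at B3LYP-D3(BJ)/def2-TZVP, 27.0 kcal/mol at M06-2X/def2-TZVP, 23.2 kcal/mol at PBE0-D3(BJ)/def2-TZVP and 27.2 kcal/mol at ωB97M-V/def2-TZVP. The blind forecast of 41.0 kcal/mol for the barrier in electronic energy above the minimum at the reactant end of the path at ωB97M-V/def2-TZVP//B3LYP-D3(BJ)/def2-SVP in the gas phase lies 13.8 kcal/mol over the calculated value.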